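`C/[CH:6]=[N:4]\[C:5](N)=[CH:2]/C`

Let us take the bonds one at a time, by their labels. C5-C6 forms, and C2-N4 forms. Those are the two new bonds. In the starting molecule C6 is drawn with a double bond to N4, and that bond, C6-N4, drops to a single bond. C5 is drawn with a double bond to C2, and C5-C2 drops to a single bond as well. Nothing is broken outright. Here is the whole change with the labels in place: `C/[CH:6]=[N:4]\[C:5](N)=[CH:2]/C>>C[CH:6]1[N:4]2[C:5]1(N)[CH:2]2C`.

Look at how the chain is connected in `C/[CH:6]=[N:4]\[C:5](N)=[CH:2]/C`. C6 is bonded to N4, N4 to C5, and C5 to C2. C5 also carries the amino group, while C6 and C2 each carry a methyl group. What does the product look like? In `C[CH:6]1[N:4]2[C:5]1(N)[CH:2]2C` you find C6, N4 and C5 joined in a ring of three atoms, and N4, C5 and C2 joined in a second ring of three atoms. The two rings share the bond between N4 and C5. The four labelled atoms are the reacting atoms, and at the transition state they form a ring of four.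

Now you can put the open questions. How high is the climb? Where on the path does the top lie? And do the two new bonds appear side by side, or in sequence?

You need two conventions before any value can mean something. On energy: energies are given in electronic energy at B3LYP-D3(BJ)/def2-SVP in the gas phase, unless something else is named, and a barrier is counted from the minimum at the reactant end of the path. On bonding: the bond orders are of Wiberg's kind, in the IAO basis and the charges are IAO charges.

We start at the reactant end of the stretch, and what you look at there is the two gaps that have to close, the one between C5 and C6 and the one between C2 and N4. In the computed path, 3% into the stretch of the path in which the bonds change, the electronic energy at B3LYP-D3(BJ)/def2-SVP in the gas phase stands at 43.6 kcal/mol above the minimum at the reactant end of the path; C5-C6 is 2.10 Å long (bond order 0.09), C2-N4 is 2.36 Å long (0.10).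

Keep your eye on the same two gaps and go on to the top. Where is it? According to the calculation, the transition state comes at 50% of the stretch of the path in which the bonds change. How do the two contacts stand at that place? There, 50% into the stretch of the path in which the bonds change, the electronic energy at B3LYP-D3(BJ)/def2-SVP in the gas phase stands at 69.1 kcal/mol above the minimum at the reactant end of the path; C5-C6 is 1.59 Å long (bond order 0.73), C2-N4 is 2.28 Å long (0.43). The climb itself comes out as a barrier of 69.1 kcal/mol in electronic energy above the minimum at the reactant end of the path at B3LYP-D3(BJ)/def2-SVP in the gas phase. A second level on the same geometries yields a barrier of 67.7 kcal/mol in electronic energy above the minimum at the reactant end of the path at ωB97M-V/def2-TZVP//B3LYP-D3(BJ)/def2-SVP in the gas phase.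

Next, walk on to the product end, and look again at the two new bonds. At that end, 99% into the stretch of the path in which the bonds change, the electronic energy at B3LYP-D3(BJ)/def2-SVP in the gas phase stands at 41.9 kcal/mol above the minimum at the reactant end of the path; C5-C6 is 1.47 Å long (bond order 0.95), C2-N4 is 1.67 Å long (0.85).

One question is still open, the one about sequence. For each of the new bonds you can ask where on the stretch it passes its midpoint. The analysis of the bond orders tells you that C5-C6 is half changed at 33% of the stretch of the path in which the bonds change, and that C2-N4 is half changed at 56% of that stretch. As for the sequence as a whole, along the path C5-C6 changes before C2-N4.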